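`C[N-:2][N+:1]#[C:3]C(F)(F)F.C[C:9](C)=[CH2:6]>>C[N:2]1[N:1]=[C:3](C(F)(F)F)[C:9](C)(C)[CH2:6]1`

`C[N-:2][N+:1]#[C:3]C(F)(F)F.CC(=O)[C:9](C)=[CH2:6]>>CC(=O)[C@@:9]1(C)[C:3](C(F)(F)F)=[N:1][N:2](C)[CH2:6]1`

Each of the two reactions drawn here, read from left to right, is a 1,3-dipolar cycloaddition of a nitrile imine to an alkene.

The methyl member and the acetyl member share one nitrile imine: N2 carries a methyl group and the formal negative charge, N1 carries the formal positive charge, and C3, triply bonded to N1 as drawn, carries a trifluoromethyl group. Each alkene has its double bond between a methylene end, C6, and C9, and each has one methyl group on C9. The alkene of the methyl member is isobutene, with a second methyl group on C9; that of the acetyl member is methyl isopropenyl ketone, with an acetyl group in that position. This group on C9 is the one change between the members, and it stands directly on a reacting atom, the atom at which C3-C9 forms. In both reactions C3-C9 and N2-C6 form, C3-N1 drops to a double bond, and C9-C6 drops to a single bond; no bond breaks outright as drawn. Each product is a five-membered ring of N2, N1, C3, C9 and C6, with the methyl group on N2 and the trifluoromethyl group on C3. Its C9 bears two methyl groups in the methyl member, and a methyl and an acetyl group, drawn as one enantiomer, in the acetyl member.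

No lower barrier is named where the two lie within 1.0 kcal/mol; one set of geometries, from B3LYP-D3(BJ)/def2-SVP, serves both levels; the numbers compared are electronic energies in the gas phase; the zero of both barriers is the separated molecules.

The barriers at M06-2X/def2-TZVP are 11.1 kcal/mol for the methyl member and 9.2 kcal/mol for the acetyl member: the two lie 1.9 kcal/mol apart, and the acetyl member has the lower barrier.

For the methyl member the barrier at ωB97M-V/def2-TZVP is 9.3 kcal/mol, for the acetyl member it is 7.1 kcal/mol: the acetyl member has the lower one, by 2.2 kcal/mol.

Between M06-2X/def2-TZVP and ωB97M-V/def2-TZVP the two barriers move by -1.8 kcal/mol (the methyl member) and -2.1 kcal/mol (the acetyl member); the gap between the two, counted as the acetyl member's barrier less the methyl member's, changes from -1.9 kcal/mol to -2.2 kcal/mol, by 0.3 kcal/mol.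

Over 115 counted pairs, made of 134 reactions of this class, the same change of level moves a barrier by 1.4 kcal/mol in the median and a pair's gap by 0.2 kcal/mol, sizes without sign; eight of ten gaps move by 0.4 kcal/mol or less; among the 83 pairs with a called gap at M06-2X/def2-TZVP the order is the same at ωB97M-V/def2-TZVP for 81, the other way round for none and too close to call for 2; this pair is among those counted.

Where a further pair of the class comes in, the gap at ωB97M-V/def2-TZVP is usually found within 0.4 kcal/mol of the gap at M06-2X/def2-TZVP; a single barrier is another matter: its median move, 1.4 kcal/mol, is at least twice the gap's, 0.2 kcal/mol; these numbers are on the change of level alone, not on how true either level is.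

This pair's own move of the gap, 0.3 kcal/mol, lies within the 0.4 kcal/mol of eight in ten; the pair's order holds: the acetyl member has the lower barrier at M06-2X/def2-TZVP and at ωB97M-V/def2-TZVP.

How often such an estimate holds was counted on some computed cases of the class; for further cases it may hold less often.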